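The alkene `N#C/[CH:4]=[CH:7]/C(F)(F)F` carries a cyano group on C4 and a trifluoromethyl group on C7. The peracid `[O:9]=[C:1]([O:10][OH:5])C(F)(F)F` carries a trifluoromethyl group on C1; C1 is joined to the carbonyl oxygen O9 and to O10, and O10 is joined to O5, which bears H5.

Which bonds must change? The products are the epoxide `N#C[C@H:4]1[O:5][C@@H:7]1C(F)(F)F` and the acid `[O:10]=[C:1]([OH:9])C(F)(F)F`. C4-O5 forms and C7-O5 forms, closing a three-membered ring. O5-O10 breaks and O5-H5 breaks, while H5-O9 forms, so the hydrogen ends on what was the carbonyl oxygen.

What would one expect from the structures alone? The forecaster reasoned that the peracid delivers its oxygen as an electrophile, so that a double bond between two withdrawing groups should be a poor partner. It reasoned that the trifluoromethyl group on the peracid should help the oxygen go over and the carboxylate leave. The two effects were expected to cancel in part, with the deactivation of the alkene expected to weigh slightly more in the barrier.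

On the sequence, the forecaster pictured the carbon-oxygen bonds and the peroxide bond changing in the opening part of the path. The hydrogen was expected to stay on O5 until the oxygen had gone over, so C4-O5 should change before H5-O9. The path would then show two stages, an oxygen transfer followed by a proton relay. The forecaster judged that the transition state should be central.

Two conventions are needed for what comes next. Throughout, by bond order is meant the Wiberg bond order in the IAO basis. For the energies, what follows is electronic energy at B3LYP-D3(BJ)/def2-SVP in the gas phase wherever nothing else is named, with each barrier counted from the complex of the two partners.

Where do the atoms stand at the top of the path? The things to look at are the two distances from O5 to the alkene carbons, the peroxide bond, and the place of H5 between its two oxygens. In the calculation, 38% into the stretch of the path in which the bonds change, the electronic energy at B3LYP-D3(BJ)/def2-SVP in the gas phase stands at 23.5 kcal/mol above the complex of the two partners; C4-O5 is 2.29 Å long (bond order 0.22), C7-O5 is 1.82 Å long (0.44), H5-O9 is 1.66 Å long (0.14), O5-H5 is 1.01 Å long (0.71), O5-O10 is 1.80 Å long (0.53).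

How high is that top? The path's own level yields a barrier in electronic energy above the complex of the two partners at B3LYP-D3(BJ)/def2-SVP in the gas phase that comes to 23.5 kcal/mol. Single-point energies on the same geometries give a barrier in electronic energy above the complex of the two partners at ωB97M-V/def2-TZVP//B3LYP-D3(BJ)/def2-SVP in the gas phase that comes to 34.3 kcal/mol. Concerning the height, the blind forecast of 20.0 kcal/mol for the barrier in electronic energy above the complex of the two partners at B3LYP-D3(BJ)/def2-SVP in the gas phase lies 3.5 kcal/mol under the calculated value.

Where on the path is the saddle point? The transition state lies at 38% of the stretch of the path in which the bonds change. As to its position, the blind forecast that the transition state would be central does not hold: judged by how far the bond changes have come, the transition state is early.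

Do the two carbon-oxygen bonds go at one pace? The computed bond orders say that along the path C7-O5 changes before C4-O5. And the peroxide bond beside them? Along the path C7-O5 and O5-O10 change together.

What of the hydrogen? Its two bonds are the next thing to watch, at a point further toward the products. There, 76% into the stretch of the path in which the bonds change, the electronic energy at B3LYP-D3(BJ)/def2-SVP in the gas phase stands at 8.9 kcal/mol above the complex of the two partners; C4-O5 is 1.98 Å long (bond order 0.48), C7-O5 is 1.45 Å long (0.88), H5-O9 is 1.43 Å long (0.31), O5-H5 is 1.14 Å long (0.53), O5-O10 is 2.17 Å long (0.15). For the hydrogen's own pair of bonds, along the path H5-O9 and O5-H5 change together. Against the peroxide bond, along the path O5-O10 changes before O5-H5.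

How does C4-O5 stand relative to H5-O9? The blind forecast that C4-O5 would change before H5-O9 along the path has the numbers leaning in its favour: the bond orders at both points put C4-O5 ahead, though the lead is not wide enough on every measure for a firm call.

Does the path divide into parts? The forecast that the path would run in two stages does not hold: the path runs in one stage.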